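`FC(F)(F)[C:9]#[N+:3][O-:4].c1coc([CH:2]=[O:5])n1`

C9-O5 and O4-C2 are the two bonds to be made in `FC(F)(F)[C:9]#[N+:3][O-:4].c1coc([CH:2]=[O:5])n1>>FC(F)(F)[C:9]1=[N:3][O:4][C@@H:2](c2ncco2)[O:5]1`.

The step drawn here, read from left to right, is a 1,3-dipolar cycloaddition of a nitrile oxide to a carbonyl group.

What are the two molecules on the left? The first is the nitrile oxide, a chain of C9, N3 and O4, with the trifluoromethyl group on C9, a formal plus charge on N3 and a formal minus charge on O4. The second is an aldehyde: C2 bears one hydrogen, a double bond to O5, and an oxazole ring, joined through the ring carbon that lies between the ring oxygen and the ring nitrogen.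

What becomes of the bonds already there? None of the drawn bonds breaks. C9-N3 drops from a triple to a double bond. O5-C2 drops to a single bond.

What stands on the right? One molecule, holding a new five-membered ring of C9, N3, O4, C2 and O5. The formal charges on N3 and O4 are gone. C9 carries the trifluoromethyl group, a double bond to N3 and a single bond to O5. C2 carries hydrogen, the oxazole ring, O4 and O5, and is drawn as a stereocentre of one configuration.

All energies are electronic energies in the gas phase; a reaction energy is the difference between the separate, relaxed molecules of the two sides; the geometries come from B3LYP-D3(BJ)/def2-SVP and stay the same at both levels.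

At B3LYP-D3(BJ)/def2-SVP this step's reaction energy is -30.9 kcal/mol; at ωB97M-V/def2-TZVP it is -40.2 kcal/mol; that is a shift of -9.3 kcal/mol.

For this class (73 counted steps), the median shift is -7.9 kcal/mol, with eight of ten between -9.0 kcal/mol and -6.8 kcal/mol; this step, one of those counted, lies under that span.

Given a further step of the class, its reaction energy at B3LYP-D3(BJ)/def2-SVP less 7.9 kcal/mol stands for the one at ωB97M-V/def2-TZVP, allowing 1.1 kcal/mol, as far as that span reaches from the median; such a margin covers the move from one level to the other and says nothing of the error left at the second.

This step by the rule: -30.9 kcal/mol less 7.9 kcal/mol comes to -38.8 kcal/mol, against -40.2 kcal/mol at ωB97M-V/def2-TZVP, 1.4 kcal/mol away, outside the margin.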